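I start with the drawing: `CC/[N:8]=[C:6](\C)[N:7](C)[C:3](=O)COC(C)=O>>CC[N:8](/[C:6](C)=[N:7]/C)[C:3](=O)COC(C)=O`. On the left, N7 carries a methyl group and the carbonyl carbon C3. C3 also carries a methylene group, and that methylene leads through an oxygen to an acetate ester. C6 is bonded to both nitrogens and bears a methyl group. N8 carries an ethyl group and stands double-bonded to C6. On the right, C3 sits on N8, and N7 keeps its methyl group. So C3-N8 forms and C3-N7 breaks. N7-C6 rises to a double bond, and C6-N8 drops to a single bond.

As drawn, from left to right, this step is a 1,3-shift of an acyl group between the two nitrogens of an amidine.

How hard should this be? The forecaster reasoned that C3 had to become roughly tetrahedral while partly bonded to both nitrogens. It expected this to cost energy. The forecaster argued that the lone pair of N8 should attack the carbonyl carbon, and that the two nitrogens should share the developing charge. It judged that the amidine would help only somewhat.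

And the balance of the two sides? The forecaster reasoned that the acyl group only changed from the methyl-bearing nitrogen to the ethyl-bearing one. It thought that the ethyl group on the acylated nitrogen would make the product marginally less stable. It expected the step to be very slightly uphill.

Now I need numbers. I fix the convention: unless something else is named, an energy here is an electronic energy at ωB97M-V/def2-TZVP on geometries from B3LYP-D3(BJ)/def2-SVP in the gas phase, and a barrier is counted from the reactant at its lowest located minimum. The saddle point stands at a barrier of 28.1 kcal/mol in electronic energy above the reactant at its lowest located minimum at ωB97M-V/def2-TZVP//B3LYP-D3(BJ)/def2-SVP in the gas phase. Concerning that height, the blind forecast of 32.0 kcal/mol for the barrier in electronic energy above the reactant at its lowest located minimum at ωB97M-V/def2-TZVP//B3LYP-D3(BJ)/def2-SVP in the gas phase lies 3.9 kcal/mol over the calculated value.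

Now the kinds of energy, one by one. Zero-point energy is the vibrational energy that a molecule keeps even in its lowest vibrational state. With it, the calculation reaches a barrier of 26.4 kcal/mol in electronic energy with zero-point energy above the reactant at its lowest located minimum at ωB97M-V/def2-TZVP//B3LYP-D3(BJ)/def2-SVP in the gas phase. Enthalpy comes next, with a barrier of 26.4 kcal/mol in enthalpy above the reactant at its lowest located minimum at ωB97M-V/def2-TZVP//B3LYP-D3(BJ)/def2-SVP in the gas phase. Free energy is my next stop. Here I write a barrier of 27.8 kcal/mol in free energy (harmonic, 1 atm) above the reactant at its lowest located minimum at ωB97M-V/def2-TZVP//B3LYP-D3(BJ)/def2-SVP in the gas phase. The low modes come next, and I take a barrier of 26.9 kcal/mol in free energy (low modes after Grimme, 1 atm) above the reactant at its lowest located minimum at ωB97M-V/def2-TZVP//B3LYP-D3(BJ)/def2-SVP in the gas phase. The standard state is the last switch. I note a barrier of 27.8 kcal/mol in free energy (harmonic, 1 M) above the reactant at its lowest located minimum at ωB97M-V/def2-TZVP//B3LYP-D3(BJ)/def2-SVP in the gas phase. With the low modes, I note a barrier of 26.9 kcal/mol in free energy (low modes after Grimme, 1 M) above the reactant at its lowest located minimum at ωB97M-V/def2-TZVP//B3LYP-D3(BJ)/def2-SVP in the gas phase.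

From where do I count? The minimum at the reactant end of the path is a starting point of its own. That count comes to a barrier of 26.7 kcal/mol in electronic energy above the minimum at the reactant end of the path at ωB97M-V/def2-TZVP//B3LYP-D3(BJ)/def2-SVP in the gas phase.

Now, where does the step lead? The two ends show a -0.3 kcal/mol reaction energy in electronic energy between the minima at the two ends of the path at ωB97M-V/def2-TZVP//B3LYP-D3(BJ)/def2-SVP in the gas phase. My second value is a -0.6 kcal/mol reaction energy in electronic energy between the minima at the two ends of the path at B3LYP-D3(BJ)/def2-SVP in the gas phase. The separate molecules show a -1.1 kcal/mol reaction energy in electronic energy between the separate, relaxed molecules of the two sides at ωB97M-V/def2-TZVP//B3LYP-D3(BJ)/def2-SVP in the gas phase. The blind forecast of 1.5 kcal/mol for the reaction energy in electronic energy between the separate, relaxed molecules of the two sides at ωB97M-V/def2-TZVP//B3LYP-D3(BJ)/def2-SVP in the gas phase lies 2.6 kcal/mol over the calculated value.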